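Notes to self on `[CH2:4]=[CH:9][O:1][C@@H:3]([CH:5]=[CH2:8])c1ccc(Br)cc1`, starting from what sits where. C3 is the busy carbon: it bears the para-bromophenyl ring, the ether oxygen O1 and the vinyl group C5, C8. On its other side O1 is bonded to C9, which is double-bonded to the terminal methylene C4. Going round, O1, C3, C5, C8, C4 and C9 are the reacting atoms, and at the transition state they make a ring of six atoms in the boat shape.

From `Brc1ccc([C@@H:3]([O:1][CH:9]=[CH2:4])[CH:5]=[CH2:8])cc1>>Brc1ccc(/[CH:3]=[CH:5]/[CH2:8][CH2:4][CH:9]=[O:1])cc1` the bond changes can be read directly. C4-C8 forms. O1-C3 breaks. C9-O1 rises to a double bond, giving the aldehyde, and C3-C5 rises to a double bond next to the aryl ring. C4-C9 drops to a single bond, and C5-C8 drops to a single bond. The product is `O=CCC/C=C/c1ccc(Br)cc1`, with the new alkene trans as drawn.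

Before any number, the estimate from the structures alone. The forecaster reasoned that the allyl part takes on some positive character as its bond to oxygen gives way. It thought that the aryl ring on that carbon should spread this character out and bring the barrier down. The bromine was expected to take back only a trifle of that help. The forecaster assumed that a boat arrangement would cost extra over a chair through eclipsing across the ring. For the reaction energy, the forecaster argued that trading an ether and two alkenes for a carbonyl and one alkene should already release energy. It expected the conjugation of the new alkene with the aryl ring to add to that release.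

Convention for everything that comes next: barriers are counted from the reactant at its lowest located minimum; unless something else is named they are given in electronic energy, in the gas phase, at ωB97M-V/def2-TZVP//B3LYP-D3(BJ)/def2-SVP.

For the boat saddle point the calculation gives a barrier in electronic energy above the reactant at its lowest located minimum at ωB97M-V/def2-TZVP//B3LYP-D3(BJ)/def2-SVP in the gas phase that comes to 35.2 kcal/mol. The blind forecast of 31.0 kcal/mol for the barrier in electronic energy above the reactant at its lowest located minimum at ωB97M-V/def2-TZVP//B3LYP-D3(BJ)/def2-SVP in the gas phase lies 4.2 kcal/mol under the calculated value. Across the whole step there is a reaction energy in electronic energy between the separate, relaxed molecules of the two sides at ωB97M-V/def2-TZVP//B3LYP-D3(BJ)/def2-SVP in the gas phase that comes to -19.6 kcal/mol. On that energy, the blind forecast of -22.0 kcal/mol for the reaction energy in electronic energy between the separate, relaxed molecules of the two sides at ωB97M-V/def2-TZVP//B3LYP-D3(BJ)/def2-SVP in the gas phase lies 2.4 kcal/mol under the calculated value.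

Now the starting point of the count. Following the path back from the saddle point ends in a minimum of its own, and counting from it yields a barrier in electronic energy above the minimum at the reactant end of the path at ωB97M-V/def2-TZVP//B3LYP-D3(BJ)/def2-SVP in the gas phase that comes to 34.2 kcal/mol.

Next the level of theory, geometries untouched: keeping the structures of the saddle point and of the minima on both sides as B3LYP-D3(BJ)/def2-SVP gave them, the barrier in electronic energy above the reactant at its lowest located minimum in the gas phase is 27.5 kcal/mol at B3LYP-D3(BJ)/def2-SVP, 37.5 kcal/mol at M06-2X/6-31G(d), 29.4 kcal/mol at PBE0-D3(BJ)/def2-TZVP and 35.2 kcal/mol at ωB97M-V/def2-TZVP. Taken as shifts against the geometry's own level, in electronic energy in the gas phase, the change from B3LYP-D3(BJ)/def2-SVP to PBE0-D3(BJ)/def2-TZVP//B3LYP-D3(BJ)/def2-SVP raises the barrier, counted from the reactant at its lowest located minimum, by 1.9 kcal/mol. Likewise, in electronic energy in the gas phase, the change from B3LYP-D3(BJ)/def2-SVP to M06-2X/6-31G(d)//B3LYP-D3(BJ)/def2-SVP raises the barrier, counted from the reactant at its lowest located minimum, by 10.0 kcal/mol.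

Finally the medium. For toluene, going from the gas phase to a conductor-like polarizable continuum model of toluene at B3LYP-D3(BJ)/def2-SVP, in electronic energy, lowers the barrier, counted from the reactant at its lowest located minimum, by 1.1 kcal/mol, and going from the gas phase to the SMD (solvation model based on density) continuum model of toluene at B3LYP-D3(BJ)/def2-SVP, in electronic energy, lowers the barrier, counted from the reactant at its lowest located minimum, by 1.5 kcal/mol. For acetonitrile, going from the gas phase to a conductor-like polarizable continuum model of acetonitrile at B3LYP-D3(BJ)/def2-SVP, in electronic energy, lowers the barrier, counted from the reactant at its lowest located minimum, by 2.0 kcal/mol, and going from the gas phase to the SMD (solvation model based on density) continuum model of acetonitrile at B3LYP-D3(BJ)/def2-SVP, in electronic energy, lowers the barrier, counted from the reactant at its lowest located minimum, by 2.1 kcal/mol.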